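`C1O[C@H]1[C@@H]1[NH:1][CH2:9]1`

N1-H9 forms and C9-H9 breaks in `C1O[C@H]1[C@@H]1[NH:1][CH2:9]1>>C1O[C@H]1[C@@H]1[NH2+:1][CH-:9]1`. The steps of one class all share one pattern of changing bonds between the same elements; in this step a hydrogen-nitrogen bond forms and a carbon-hydrogen bond breaks; the members are steps that start from one molecule, taken from two public data sets and computed anew. Of a structure only the changing bonds, and which of them have an atom in common, decide on membership; 9 non-hydrogen atoms is the largest member's size. The reactant is one neutral molecule of two three-membered rings, an aziridine and an oxirane, joined by a carbon-carbon single bond. The two carbons of that joining bond are stereocentres as drawn, each bearing one hydrogen. The oxirane ring consists of one of these carbons, a methylene carbon and an oxygen atom. In the aziridine ring, N1 is bonded to C9 and to the ring carbon that carries the oxirane. N1 bears one hydrogen of its own and no formal charge. C9 is a methylene carbon: H9 and a second hydrogen stand on it, and its other two bonds go to N1 and to that same ring carbon. Neither N1 nor C9 carries any substituent beyond these hydrogens and its ring bonds. N1 and C9 are direct neighbours in the ring, and H9 shifts between these two bonded atoms. The product carries two hydrogens and a formal positive charge on N1, and one hydrogen and a formal negative charge on C9, two adjacent atoms of the same ring. Electronic energies in the gas phase, barriers from the minimum at the reactant end of the path; both levels on geometries from B3LYP-D3(BJ)/def2-SVP. At M06-2X/def2-TZVP this step's barrier is 69.8 kcal/mol, at ωB97M-V/def2-TZVP 67.5 kcal/mol: a move by -2.3 kcal/mol. Among the 223 steps of its class computed alike the median move is -1.2 kcal/mol; between -2.5 kcal/mol and 0.0 kcal/mol lie eight of ten: this step lies inside that span. The class moves by -1.2 kcal/mol in the median, by less than its allowance; on a single step the median may help or not; for a next step computed alike expect the barrier at ωB97M-V/def2-TZVP within 1.3 kcal/mol of its barrier at M06-2X/def2-TZVP plus the class's median: the sum lay that near in eight of ten or more of the steps counted. For this step the sum of 69.8 kcal/mol and the median is 68.6 kcal/mol; the barrier at ωB97M-V/def2-TZVP is 67.5 kcal/mol, 1.1 kcal/mol away, within the allowance; without the median the distance is 2.3 kcal/mol. The 223 steps counted include this step.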